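`CC(C)O[C@@H:5]1[CH:1]=[CH:2][CH2:3][S:7]1(=O)=O>>CC(C)O/[CH:5]=[CH:1]/[CH:2]=[CH2:3].O=[S:7]=O`

`CC(C)(C)[C@@H:5]1[CH:1]=[CH:2][CH2:3][S:7]1(=O)=O>>CC(C)(C)/[CH:5]=[CH:1]/[CH:2]=[CH2:3].O=[S:7]=O`

The two reactions drawn here belong to one class: read from left to right, each is a cheletropic loss of sulfur dioxide from a 3-sulfolene to a diene.

Same in both: a five-membered ring of one sulfur and four carbons. Going round it from sulfur, the atoms are S7, C5, C1, C2, C3, and back to S7. S7 carries two oxygens, C1 and C2 share the one carbon-carbon double bond of the ring, and C3 is a methylene with no substituent. In both reactions C5-S7 breaks and C3-S7 breaks. Between atoms not yet joined, no bond forms. Within the carbon chain, C5-C1 rises to a double bond, C2-C3 rises to a double bond, and C1-C2 drops to a single bond. One group differs, and it sits directly on a reacting atom: C5, whose bond to S7 breaks. In the isopropoxy member, C5 holds an isopropoxy group through its oxygen. In the tert-butyl member, C5 holds a tert-butyl group through its central carbon. C5 also carries one hydrogen in each. The products are sulfur dioxide, made of S7 and its two oxygens, and an open-chain diene running C5, C1, C2, C3, with a methylene end at C3 and the varied group on C5 at the other end.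

Both members' barriers are counted from the reactant at its lowest located minimum; the geometries come from B3LYP-D3(BJ)/def2-SVP for both kinds of energy, the harmonic frequencies from the same level; a gap is called only where it is larger than 1.0 kcal/mol; the level and the medium stay the same throughout: B3LYP-D3(BJ)/def2-SVP, in the gas phase; 298.15 K and 1 atm, ideal gas, are the conditions of the free energies.

The isopropoxy member comes to a barrier of 11.8 kcal/mol in electronic energy, the tert-butyl member to one of 18.3 kcal/mol; the isopropoxy member's is the lower by 6.5 kcal/mol.

For the isopropoxy member the barrier in free energy is 9.9 kcal/mol, for the tert-butyl member it is 14.9 kcal/mol; the isopropoxy member's is the lower by 5.0 kcal/mol.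

The isopropoxy member's barrier moves by -1.9 kcal/mol from electronic energy to free energy, the tert-butyl member's by -3.4 kcal/mol: the gap (the tert-butyl member's barrier less the isopropoxy member's) goes from +6.5 kcal/mol to +5.0 kcal/mol and so moves by 1.5 kcal/mol.

Across 397 counted pairs of 293 reactions in this class, the same change of the kind of energy moves a barrier by 2.5 kcal/mol in the median and a pair's gap by 0.4 kcal/mol, sizes without sign; eight of ten gaps move by 1.2 kcal/mol or less; the order that is called in electronic energy, in 225 pairs, stands in free energy in 179, is turned round in none and is too close to call in 46; this pair is among those counted.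

When a further pair of the class is taken up, the gap in electronic energy stands for the gap in free energy, give or take 1.2 kcal/mol in eight cases of ten; a single barrier is another matter: its median move, 2.5 kcal/mol, is at least twice the gap's, 0.4 kcal/mol; these numbers are on the change of the kind of energy alone, not on how true the harmonic treatment is.

The gap of this pair moves by 1.5 kcal/mol, which lies beyond the 1.2 kcal/mol that covers eight cases of ten; and the order stands: the lower barrier is the isopropoxy member's in electronic energy and in free energy.

How often such an estimate holds was counted on some computed cases of the class; for further cases it may hold less often.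

Outside that comparison, on the same geometries, the more reliable ωB97M-V/def2-TZVP gives electronic barriers of 24.6 kcal/mol for the isopropoxy member and 31.0 kcal/mol for the tert-butyl member.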